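Start with what sits on and next to the reacting atoms in `C/[N:4]=[CH:1]/[CH-:2][N+:6]#[C:3]c1ccccc1F>>C[n:4]1[cH:1][cH:2][n:6][c:3]1-c1ccccc1F`. As drawn, from left to right, this step is a ring closure of a C-imidoyl nitrile ylide to an imidazole. On the left is an open chain, and the reacting atoms are its two ends. N4 carries a methyl group and C3 carries a phenyl ring with a fluorine ortho to the carbon attached to C3. Next to N4 is C1, which carries one hydrogen, and N4-C1 is drawn double. Next to C3 is N6, which has a formal positive charge, and C3-N6 is drawn triple. C2, between C1 and N6, carries one hydrogen and the formal negative charge. N4 and C1 make up the imidoyl part of the molecule, while C2, N6 and C3 make up the nitrile ylide part. Counting along the chain from N4 gives C1, C2, N6 and C3, which makes five atoms from end to end. On the right is the imidazole, a five-membered ring in which neither formal charge remains and C3 stands between the two ring nitrogens. The one new bond is C3-N4, and it closes the ring. The drawing shows no bond gone. With the imidazole drawn in alternating single and double bonds, C3-N6 is double, N4-C1 drops to a single bond, and C1-C2 rises to a double bond. Each reaction energy is the difference between the reactant and the product, each at its lowest located minimum: what the product side has, less what the reactant side has; a single level serves throughout, B3LYP-D3(BJ)/def2-SVP in the gas phase, for geometries and harmonic frequencies too; the class is one in which one molecule becomes another. This step has an electronic reaction energy of -59.2 kcal/mol; with zero-point energy it stands at -56.1 kcal/mol: a correction of +3.1 kcal/mol. Every vibration keeps some energy even at absolute zero, its zero-point energy, and the correction is the change of that energy; no molecule is gained or lost here, so the correction reflects stiffer or softer vibrations, not more or fewer of them. Taking every class together, over 17,607 computed steps in which one molecule becomes another, none larger than 26 non-hydrogen atoms, the median of the corrections is 0.0 kcal/mol and four in five fall between -0.9 kcal/mol and +1.9 kcal/mol; without a class to go by, the rule by the count of molecules gives the estimate: the electronic reaction energy itself, with a margin of 1.9 kcal/mol. For the 77 steps counted in this class alone the correction has a median of +3.0 kcal/mol and spans +2.7 kcal/mol to +3.3 kcal/mol in four cases of five; the step told here stands inside that range. The class's rule gives a further step's reaction energy with zero-point energy as its electronic reaction energy plus 3.0 kcal/mol, and its margin is 0.3 kcal/mol, and at least four in five of the counted corrections lie that near the median; such a margin covers the correction alone and says nothing of how accurate either reaction energy is. Worked on this step, the rule by the count of molecules keeps -59.2 kcal/mol; the calculation has -56.1 kcal/mol; the two lie 3.1 kcal/mol apart, outside the count's margin of 1.9 kcal/mol. Worked with the class's median, -59.2 kcal/mol plus 3.0 kcal/mol comes to -56.2 kcal/mol, which lies 0.1 kcal/mol from the computed -56.1 kcal/mol, inside the class's margin of 0.3 kcal/mol; of the two the class's rule lands nearer. B3LYP-D3(BJ)/def2-SVP puts this step's electronic reaction energy too high: on the same geometries ωB97M-V/def2-TZVP gives -66.4 kcal/mol.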